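Student: What can I read off the structures of this step, and how do I get from one kind of reaction energy to the other?

Tutor: Begin with the step as drawn, `CO[CH:4]=[C:6]=O.C1CO[CH:2]=[CH:1]C1>>CO[C@@H:4]1[C:6](=O)[C@H:2]2OCCC[C@@H:1]12`, and with the groups at its reacting atoms. In the ketene `CO[CH:4]=[C:6]=O`, C4 carries a methoxy group and C6 carries the ketene oxygen. The second molecule, `[CH:1]1=[CH:2]OCCC1`, is a six-membered ring of five carbons and one oxygen. Its ring oxygen sits on C2, a ring methylene sits on C1, and these two carbons share the ring's only double bond.

As drawn, from left to right, this step is a [2+2] cycloaddition of a ketene with an alkene to a cyclobutanone.

Two new carbon-carbon bonds appear on the product side: C4-C1 forms between the methoxy-bearing carbon and C1, and C6-C2 forms between the central ketene carbon and the oxygen-bearing ring carbon. The double bond C4-C6 drops to a single bond, and the double bond C2-C1 drops to a single bond. The product `CO[C@@H:4]1[C:6](=O)[C@H:2]2OCCC[C@@H:1]12` is one molecule with a four-membered ring and a six-membered ring that share an edge. That shared edge is C2-C1. C6 is now a carbonyl carbon flanked by the methoxy-bearing C4 and the oxygen-bearing C2. The drawing fixes the configuration at C4, C2 and C1, and each of these three carbons is a stereocentre in the product.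

The class is one in which two molecules become one; for both reaction energies the reactant side's energy is taken off the product side's: a difference between the separate, relaxed molecules of the two sides; the level is B3LYP-D3(BJ)/def2-SVP in the gas phase, for geometries and harmonic frequencies too; 298.15 K, every species an ideal gas at 1 atm. This step's reaction energy is -30.2 kcal/mol in electronic energy and -12.9 kcal/mol in free energy: a correction of +17.3 kcal/mol. Two molecules end as one, so free motion has turned into vibration: the entropy term alone comes to +14.5 kcal/mol; the remaining +2.8 kcal/mol of the correction comes from zero-point energy and thermal enthalpy. Whatever the class, over 22,021 computed steps in which two molecules become one, the largest with 28 non-hydrogen atoms, the median correction is +18.1 kcal/mol, four in five from +16.1 kcal/mol to +19.7 kcal/mol; a step of an unknown class can go by this: add 18.1 kcal/mol to its electronic reaction energy, give or take 2.0 kcal/mol. That count is mostly of cycloadditions, though, and a whole class of any kind can lie outside its margin, often at about 15 kcal/mol. For the 85 steps counted in this class alone the correction has a median of +17.1 kcal/mol and spans +16.0 kcal/mol to +18.3 kcal/mol in four cases of five; this step lies inside that range. Knowing the class sharpens the estimate: add 17.1 kcal/mol to the electronic reaction energy of a further step to reach the one in free energy, margin 1.2 kcal/mol (how far that range reaches from its median); neither margin says how accurate a reaction energy is at this level: each measures the spread of the correction. The coarser rule, worked on this step, gives -12.1 kcal/mol where the calculation has -12.9 kcal/mol: 0.8 kcal/mol apart, inside the coarser rule's margin of 2.0 kcal/mol. By the class's rule the estimate is -30.2 kcal/mol plus 17.1 kcal/mol, or -13.1 kcal/mol: a gap of 0.2 kcal/mol to the computed -12.9 kcal/mol, inside that rule's margin of 1.2 kcal/mol; here the class's rule comes nearer.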